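How do the barriers of the two reactions drawn next compare, from the electronic energy through to the free energy?

`CC[CH:1](O)[C-:12]=[NH2+:2]>>CC/[C:1](O)=[CH:12]/[NH2:2]` is the first reaction and `O=[C:9](O)[CH:3](O)[C-:11]=[NH2+:4]>>O=[C:9](O)/[C:11]([NH2:4])=[CH:3]\O` is the second reaction.

The first reaction starts from one open-chain molecule with six atoms other than hydrogen, and neither it nor its product holds a ring as drawn. Its chain begins with an ethyl group, attached to C1. C1 also bears a hydroxyl group and the hydrogen H1, and its fourth bond goes to C12. C12 is drawn with a formal negative charge and a double bond to N2, and it carries no hydrogen in the reactant. N2 is drawn with a formal positive charge and two hydrogens of its own. The molecule is neutral overall, yet it holds two opposite formal charges on neighbouring atoms. Counting off the drawing gives nine bonds to hydrogen: five in the ethyl group, C1-H1, one in the hydroxyl group and two on N2.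

Four bonds change on the way to the product. H1 leaves C1 and moves to the neighbouring carbon: C1-H1 breaks and C12-H1 forms. N2-C12 drops to a single bond, and C1-C12 rises to a double bond. The ethyl group stays untouched, the hydroxyl group stays on C1, and N2 keeps its two hydrogens. The two formal charges are gone at the end. What stands there now is a neutral molecule with a carbon-carbon double bond that did not exist at the start: C1 holds the ethyl group and the hydroxyl group, and C12 holds the former H1 and an amino group built on N2. The count of bonds to hydrogen on the product side is again nine, one of them new at C12. At the transition state three of the four named atoms form a ring, here C1, C12 and H1, and N2-C12 is the changing bond that lies outside it. The calculation treats this hydrogen move from C1 to C12 as one step.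

Each barrier is counted from the minimum at the reactant end of the path; all stand at ωB97M-V/def2-TZVP on geometries from B3LYP-D3(BJ)/def2-SVP in the gas phase. Temperature 298.15 K; zero-point and thermal terms from a frequency calculation at B3LYP-D3(BJ)/def2-SVP. The first reaction's barrier in kcal/mol: electronic energy 24.6; with zero-point energy 21.7; enthalpy 21.6; free energy (harmonic, 1 atm) 21.8; free energy (low modes after Grimme, 1 M) 21.8.

Next comes the second reaction, which also starts from one open-chain molecule, here with seven atoms other than hydrogen. At its centre stands C3, which bears a hydroxyl group and one hydrogen. C3 has two carbon neighbours. One is C9, the carbon of a carboxylic acid group, with its doubly bonded oxygen and its hydroxyl group. The other is C11, drawn with a formal negative charge and a double bond to N4, and N4 is drawn with a formal positive charge and two hydrogens. Counting off this drawing gives five bonds to hydrogen: the one on C3, the one in the hydroxyl group on C3, the one in the carboxylic acid group and two on N4.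

Here the group that moves is the whole carboxylic acid group, attached through C9. C9-C3 breaks and C9-C11 forms, which carries the group from C3 to the neighbouring carbon. C11-N4 drops to a single bond, and C11-C3 rises to a double bond. C3 was the middle atom of the three-carbon chain in the reactant, and in the product C11 is. The formal charges vanish here too. The product is a neutral molecule with a carbon-carbon double bond between C11 and C3: C11 holds the amino group built on N4 and the carboxylic acid group, and C3 holds the hydroxyl group and its own hydrogen. The count of bonds to hydrogen on the product side is again five, each of them present in the reactant. At the transition state three of the four named atoms form a ring, here C3, C9 and C11, and C11-N4 is the changing bond outside it. In the calculation this move of the carboxylic acid group from C3 to C11 is likewise one step.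

The second reaction's barrier in kcal/mol: electronic energy 29.2; with zero-point energy 27.6; enthalpy 27.5; free energy (harmonic, 1 atm) 28.1; free energy (low modes after Grimme, 1 M) 28.0.

A move of the standard state from 1 atm to 1 M changes neither free-energy barrier: one species goes in and one saddle point comes out in each reaction. What is left of the last step once the standard state is set aside, about 0.0 in the first reaction and about -0.2 kcal/mol in the second, is the low modes' treatment after Grimme.

Back at the drawings, the two reactants share one unit: a carbon with a formal negative charge, doubly bonded to a nitrogen with a formal positive charge and two hydrogens, and attached to a carbon that bears a hydroxyl group. In both reactions a group leaves the hydroxyl-bearing carbon for its neighbour, the formal charges disappear, and the product has a carbon-carbon double bond with a hydroxyl group at one end and an amino group at the other. In both, a ring of three atoms stands at the transition state. The reactions part in what moves: one hydrogen atom in the one, a carboxylic acid group bound through carbon in the other. They part in what the molecules carry: an ethyl group in the one, a carboxylic acid group with its two oxygens in the other. The hydroxyl-bearing carbon ends with no hydrogen in the one and with a hydrogen in the other.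

Side by side, in the first reaction a hydrogen is among the atoms whose bonds form or break, in the second reaction none is; both start from one molecule and end as one; the two are paired because their electronic barriers lie within 5.0 kcal/mol, their heavy atoms within three, they share no molecule and are not of one class. In electronic energy the second reaction's barrier is the higher by 4.6 kcal/mol, in free energy (low modes after Grimme, 1 M) by 6.2 kcal/mol: the gap has grown by 1.6 kcal/mol. Zero-point energy changes the first reaction's barrier less the second's by -1.3, the step to enthalpy by 0.0, the step to free energy by -0.4 and the last step by +0.1 kcal/mol: -1.6 kcal/mol in all, from -4.6 kcal/mol in electronic energy to -6.2 kcal/mol in free energy (low modes after Grimme, 1 M); a plus raises the first reaction's barrier against the second's. The largest of the four parts is that of zero-point energy; in 74 of every 100 pairs of this kind (a hydrogen at the changing bonds in one reaction alone; both from one molecule to one) drawn as this one is, computed alike, in which one step leads at all, the same step leads. With zero-point energy the first reaction's barrier changes by -2.9 and the second reaction's by -1.6 kcal/mol: the lower step, by 1.3 kcal/mol, is the first reaction's.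

C1-H1 is the bond that breaks in the drawn reactant, and it sits on the carbon that bears the ethyl and hydroxyl groups, right beside C12. Above 2,500 cm-1 the first reaction has nine modes in the reactant and eight at the saddle point, the second five and five; in both the first count equals the number of bonds to hydrogen atoms; C1-H1, the one bond to hydrogen that breaks in the first reaction, stands beside one such mode that is missing at its saddle point; the second reaction has no bond to hydrogen that breaks and keeps every such mode. Taking the stretches of the bonds to hydrogen apart from everything else, the first reaction's zero-point step has -3.9 from the modes above 2,500 cm-1 and +1.0 kcal/mol from all other modes together, the second's +0.2 and -1.8 kcal/mol: the part of the modes above 2,500 cm-1 is the lower in the first reaction, by 4.1 kcal/mol. For the two rearrangements drawn at the start, as in 79 of 100 pairs of this kind, the reaction with a hydrogen among the atoms whose bonds form or break has the lower zero-point step; this share is counted over all pairs of the kind, and asks only which zero-point step is the lower. Stretches of bonds to hydrogen make up the modes above 2,500 cm-1; the first reaction's saddle point has one such stretch fewer than the reactant, that of the bond to hydrogen that breaks, and that stretch's zero-point energy comes off the barrier; the modes above 2,500 cm-1 put 4.1 kcal/mol between the two zero-point steps, and all other modes together take back 2.8 kcal/mol of it.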